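`CCC[C:3](/[CH:2]=[C:1](/C)[O:4][C:7](C)=O)=[N:5]\C>>CCC/[C:3](=[CH:2]/[C:1](C)=[O:4])[N:5](C)[C:7](C)=O`

`C/[N:5]=[CH:3]/[CH:2]=[C:1](/C)[O:4][C:7](C)=O>>C[N:5](/[CH:3]=[CH:2]\[C:1](C)=[O:4])[C:7](C)=O`

The pair shown is made of two reactions of a single class: each time, from left to right as drawn, a 1,5-shift of an acyl group from oxygen to nitrogen.

The single change between the two: the propyl member has a propyl group on C3, and the hydrogen member has a hydrogen there. Left-hand side, both members: an open chain running from N5, which bears a methyl group, through C3 and C2 to C1, which bears a methyl group and O4. O4 carries an acetyl group, attached through C7. N5-C3 and C2-C1 are drawn double here, C3-C2 and C1-O4 single. Right-hand side, both members: the acetyl group sits on N5, and O4 is the ketone oxygen on C1. The right-hand side has the N5-C7 bond, which the left-hand side lacks, and the O4-C7 bond is gone. C3-C2 and C1-O4 are drawn double there, N5-C3 and C2-C1 single. The varied group sits on C3 on each side. C3 is itself an atom whose bonds change, as it is the shared atom of N5-C3 and C3-C2. It stands next to N5, the nitrogen end of the new bond. Towards the other end of the chain, C2 and C1 lie between C3 and O4.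

Neither the level nor the medium changes: each number is a reaction energy at B3LYP-D3(BJ)/def2-SVP in the gas phase; lower means further towards the negative; at 1.0 kcal/mol or less apart, two reaction energies are too close to call; the four numbers rest on the structures optimised at B3LYP-D3(BJ)/def2-SVP, on which the harmonic frequencies are computed at the same level; either member's reaction energy is a difference between the reactant and the product, each at its lowest located minimum: right-hand side less left-hand side; the conditions behind a free energy are an ideal gas at 1 atm for each molecule, and 298.15 K.

Taken in electronic energy, the reaction energy is -10.6 kcal/mol in the propyl member's case and -9.5 kcal/mol in the hydrogen member's; the difference comes to 1.1 kcal/mol, and the lower value belongs to the propyl member.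

In free energy the reaction energy of the propyl member is -10.6 kcal/mol and that of the hydrogen member -8.3 kcal/mol, so that the propyl member lies 2.3 kcal/mol lower.

The difference, the hydrogen member's reaction energy less the propyl member's, is itself a reaction energy: that of a formal exchange, the hydrogen member's reaction run forwards and the propyl member's run backwards.

As the kind of energy changes, the propyl member's reaction energy shifts by 0.0 kcal/mol, the hydrogen member's by +1.2 kcal/mol: the difference goes from +1.1 kcal/mol to +2.3 kcal/mol, a change of 1.2 kcal/mol.

For this class the count runs over 169 pairs, which draw on 148 reactions: one reaction energy shifts by 1.5 kcal/mol and a pair's difference by 0.6 kcal/mol (median sizes); in eight pairs out of ten the difference changes by 1.1 kcal/mol at most; for the 108 pairs that can be ranked in electronic energy, the ranking in free energy is the same in 98, reversed in none and too close to call in 10; this pair was itself counted for the class.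

For one more pair from the class, the difference in electronic energy serves as the estimate in free energy, to within 1.1 kcal/mol eight times out of ten; of the 108 ranked pairs the ranking survives in 98; one reaction energy alone shifts by 1.5 kcal/mol in the median, at least double the 0.6 kcal/mol of a difference; the accuracy of the harmonic treatment is not what these counts test.

Held against that rule, this pair's difference changes by 1.2 kcal/mol, outside the rule's 1.1 kcal/mol; the propyl member stays the lower member, in electronic energy and in free energy.

How often such an estimate holds was counted on some computed cases of the class; for further cases it may hold less often.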